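Which bonds have to be made and broken in `Fc1cccc([N+:8]([BH3-:9])=[CH2:2])c1>>Fc1cccc([N:8]([BH2:9])[CH3:2])c1`? H9-C2 is the new bond you have to make, and B9-H9 is the bond you have to break. As drawn, from left to right, this step is a hydride shift from boron to carbon in the Lewis adduct of a borane and an imine. The step starts from the Lewis adduct of the borane and the imine, and the B-N bond stays; the saddle point and the path are computed here for that adduct alone, in the gas phase. What do you have on the left? You have a benzene ring carrying a fluorine, and meta to that fluorine stands N8, drawn with a formal positive charge. N8 has a double bond to C2, a methylene end with two hydrogens of its own. B9 is a boron with three hydrogens, H9 among them, and it bears the formal negative charge. And on the right? You have a neutral molecule, with no formal charge on any atom. Look at C2 there: H9 is now bonded to it, and C2 is a methyl carbon with three hydrogens. C2-N8 drops to a single bond. Now count the bonds at N8: you find four on the left, with the double bond counted twice, and three on the right. What about B9? On the left it has four bonds. On the right it has three, and two hydrogens are what you find on it. In this class one molecule becomes another; the two reaction energies told here are taken between the reactant and the product, each at its lowest located minimum, as the product side's energy less the reactant side's; geometries, harmonic frequencies and energies are all computed at B3LYP-D3(BJ)/def2-SVP in the gas phase. This step's reaction energy: -32.8 kcal/mol in electronic energy, -30.6 kcal/mol with zero-point energy; the correction is +2.2 kcal/mol. With the count of molecules unchanged no vibration is won from free motion or lost to it; each vibration holds zero-point energy even at absolute zero, and the correction comes from how stiff the vibrations are on either side. Class aside, over 14,077 computed steps in which one molecule becomes another, none larger than 26 non-hydrogen atoms, the correction has a median of 0.0 kcal/mol, and four in five lie between -0.9 kcal/mol and +1.8 kcal/mol; for any such step of a class not counted here the electronic reaction energy stands as the estimate; margin 1.8 kcal/mol. In this one class 90 steps are counted: median correction +1.8 kcal/mol, four fifths of them between +1.1 kcal/mol and +2.8 kcal/mol; this step's own correction lies inside that range. The reaction energy with zero-point energy of a further step of this class is estimated by its electronic reaction energy plus 1.8 kcal/mol, the margin being 1.0 kcal/mol, that range's farthest reach from its median; a margin here is on the correction alone, not on the reaction energy's own accuracy. This step by the coarser rule: -32.8 kcal/mol unchanged, against -30.6 kcal/mol from the calculation, a gap of 2.2 kcal/mol, outside that rule's margin of 1.8 kcal/mol. With the class's median instead, -32.8 kcal/mol plus 1.8 kcal/mol makes -31.0 kcal/mol, 0.4 kcal/mol away from the computed -30.6 kcal/mol, inside the class's margin of 1.0 kcal/mol; here the class's rule comes nearer.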